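Both reactions start from the same dipole, `COC(=O)[N-:1][N+:9](C)=[CH2:7]`, which bears the ester group on N1 and a methyl group on N9 and ends in a methylene at C7. Its partner is `C/[CH:2]=[CH:4]\CC#N` in the cyanomethyl member and `C/[CH:2]=[CH:4]\OC(F)(F)F` in the trifluoromethoxy member. Each alkene carries a methyl group on C2. The one change sits on C4, an atom that gains a bond. In the cyanomethyl member the cyano group stands one carbon away from C4; in the trifluoromethoxy member an oxygen is bonded directly to C4, with the three fluorines on the carbon beyond it. The cyanomethyl reaction as drawn is `COC(=O)[N-:1][N+:9](C)=[CH2:7].C/[CH:2]=[CH:4]\CC#N>>COC(=O)[N:1]1[N:9](C)[CH2:7][C@@H:2](C)[C@H:4]1CC#N`, and the trifluoromethoxy member forms the same two bonds, C7-C2 and N1-C4.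

The forecaster reasoned that the cyanomethyl group would offer no lone pair to polarize the double bond. The forecaster thought that the oxygen on C4 would still give part of a lone pair to the double bond and push density onto C2. It expected the three fluorines to blunt that donation. The forecaster expected the trifluoromethoxy member to have the lower barrier, and it thought the fluorines would limit the gap.

Here the level is ωB97M-V/def2-TZVP//B3LYP-D3(BJ)/def2-SVP in the gas phase, energies are told in electronic energy and a barrier is measured from the separated molecules, save where something else is named. The blind forecast that the trifluoromethoxy member would have the lower barrier does not hold: the barrier in electronic energy above the separated molecules at ωB97M-V/def2-TZVP//B3LYP-D3(BJ)/def2-SVP in the gas phase for the cyanomethyl member, 3.7 kcal/mol, is lower than that for the trifluoromethoxy member, 8.6 kcal/mol. As for the margin, the blind forecast of 2.0 kcal/mol for the gap by which the trifluoromethoxy member would lie below the other, both barriers taken in electronic energy above the separated molecules at ωB97M-V/def2-TZVP//B3LYP-D3(BJ)/def2-SVP in the gas phase, came out 6.9 kcal/mol too large. Set side by side, the barrier in electronic energy above the separated molecules at ωB97M-V/def2-TZVP//B3LYP-D3(BJ)/def2-SVP in the gas phase of the trifluoromethoxy member lies 4.9 kcal/mol above that of the cyanomethyl member.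

The changed atom C4 is where N1-C4 forms, and its neighbour C2 is where C7-C2 forms. The question at each saddle point is how far these two bonds have come. By bond order is meant the Wiberg bond order in the IAO basis, at B3LYP-D3(BJ)/def2-SVP. In the calculation, the transition state is early in both members, and the two members are about the same in the mean share of their change in bond order that the two forming bonds have made, the share of its change in bond order that C7-C2 has made, the share of its change in bond order that N1-C4 has made and the synchronicity, all at the transition state.

The step ends at the ring products `COC(=O)N1[C@H](CC#N)[C@H](C)CN1C` and `COC(=O)N1[C@@H](OC(F)(F)F)[C@@H](C)CN1C`. For these, the reaction energy in electronic energy between the separate, relaxed molecules of the two sides at ωB97M-V/def2-TZVP//B3LYP-D3(BJ)/def2-SVP in the gas phase for the trifluoromethoxy member, -56.2 kcal/mol, is lower than that for the cyanomethyl member, -52.4 kcal/mol. Turning to the level on which the geometries were optimised, the barrier in electronic energy above the separated molecules at B3LYP-D3(BJ)/def2-SVP in the gas phase for the cyanomethyl member, -2.2 kcal/mol, is lower than that for the trifluoromethoxy member, 2.6 kcal/mol.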